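Notes on the bonds to make and break in `NC[CH:4]=[O:8].C[C:9](C)([CH3:3])[CH3:5]>>C[C:9](C)=[CH2:3].NC[CH:4]([OH:8])[CH3:5]`: C5-C4 and H3-O8 form, C9-C5 and C3-H3 break. In this step, as in every member of its class, a carbon-carbon bond forms, a hydrogen-oxygen bond forms, a carbon-carbon bond breaks, a carbon-hydrogen bond breaks, a carbon-carbon single bond becomes a double bond and a carbon-oxygen double bond becomes a single bond; the members are steps that start from two molecules, all from a public data set and recomputed here. The sorting looks at the changing bonds and at which of them share an atom, at nothing beyond in the molecules; the members hold up to 10 non-hydrogen atoms.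

One reactant, `NC[CH:4]=[O:8]`, is aminoacetaldehyde: C4 is the aldehyde carbon, doubly bonded to O8, with one hydrogen and a methylene carbon carrying the amino group. The other, `C[C:9](C)([CH3:3])[CH3:5]`, is neopentane: C9 is a quaternary carbon bearing four methyl groups and no hydrogen. Two of those methyl groups carry labels, C3 and C5, and H3 is one of the three hydrogens on C3. C9-C3 rises to a double bond and C4-O8 drops to a single bond. At the saddle point the reacting atoms C9, C5, C4, O8, H3 and C3 form a ring of six atoms. Two molecules come out: `C[C:9](C)=[CH2:3]` is isobutene, with a methylene end at C3 and two methyl groups on C9, and `NC[CH:4]([OH:8])[CH3:5]` is an amino alcohol, secondary at C4, which now bears a methyl group, a hydroxyl group, a hydrogen and the aminomethyl group.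

Gas phase, electronic energies, barriers from the separated molecules; the geometries come from B3LYP-D3(BJ)/def2-SVP. +8.6 kcal/mol: by so much this step's barrier moves from B3LYP-D3(BJ)/def2-SVP, 88.4 kcal/mol, to ωB97M-V/def2-TZVP, 97.0 kcal/mol. Among the 48 steps of its class computed alike the median move is +9.4 kcal/mol; between +6.9 kcal/mol and +11.7 kcal/mol lie eight of ten: this step lies inside that span. Take the barrier at B3LYP-D3(BJ)/def2-SVP of a next step computed alike and add the median of its class; the barrier at ωB97M-V/def2-TZVP should lie within 2.5 kcal/mol of that: eight of ten or more of the counted steps lay inside. With nothing added this step's barriers at B3LYP-D3(BJ)/def2-SVP and at ωB97M-V/def2-TZVP lie 8.6 kcal/mol apart; the class's median added gives a sum of 97.8 kcal/mol, 0.8 kcal/mol away: within the allowance. The 48 steps counted include this step.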